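`C/[CH:4]=[CH:8]/[C:6](C)(C)[O:5][C:2]#[N:7]`

C6 carries two methyl groups and is bonded to O5. C4 carries one methyl group and is joined to C8 by a double bond, with C8 bonded to C6. On O5 sits the cyano group, with C2 triple-bonded to N7.

The step as drawn: `C/[CH:4]=[CH:8]/[C:6](C)(C)[O:5][C:2]#[N:7]>>C[C@@H:4]([CH:8]=[C:6](C)C)[N:7]=[C:2]=[O:5]`.

The step drawn here, read from left to right, is a [3,3]-sigmatropic rearrangement of an allylic cyanate or thiocyanate to an isocyanate or isothiocyanate.

Reading the two sides, N7-C4 forms and O5-C6 breaks. C8-C4 drops to a single bond, C2-N7 drops to a double bond, C6-C8 rises to a double bond, and C2-O5 rises to a double bond. The reacting atoms form a ring of six atoms in the transition state.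

The forecaster reasoned that the breaking bond at the tertiary centre C6 would be weak and well stabilised in a partially cationic sense. The new double bond between C8 and C6 should be trisubstituted and therefore stable. The methyl group on C4 should slightly raise the cost of forming the new bond there. The forecaster judged that the substituents would help the barrier considerably overall.

For the energy of the whole step, the forecaster argued that the cyanate would be a high-energy arrangement. It reasoned that the two double bonds of the isocyanate should beat the triple bond and weak oxygen-carbon single bond of the cyanate, and that the alkene would become more substituted.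

Time for energies. Here the level is ωB97M-V/def2-TZVP//B3LYP-D3(BJ)/def2-SVP in the gas phase, energies are told in electronic energy and a barrier is measured from the reactant at its lowest located minimum, save where something else is named.

The calculation gives a barrier of 14.7 kcal/mol in electronic energy above the reactant at its lowest located minimum at ωB97M-V/def2-TZVP//B3LYP-D3(BJ)/def2-SVP in the gas phase. The blind forecast of 24.0 kcal/mol for the barrier in electronic energy above the reactant at its lowest located minimum at ωB97M-V/def2-TZVP//B3LYP-D3(BJ)/def2-SVP in the gas phase proved 9.3 kcal/mol too high.

Now the walk through the kinds of energy. The first stop is a barrier of 13.6 kcal/mol in electronic energy with zero-point energy above the reactant at its lowest located minimum at ωB97M-V/def2-TZVP//B3LYP-D3(BJ)/def2-SVP in the gas phase. Next comes a barrier of 13.5 kcal/mol in enthalpy above the reactant at its lowest located minimum at ωB97M-V/def2-TZVP//B3LYP-D3(BJ)/def2-SVP in the gas phase. Then there is a barrier of 14.0 kcal/mol in free energy (harmonic, 1 atm) above the reactant at its lowest located minimum at ωB97M-V/def2-TZVP//B3LYP-D3(BJ)/def2-SVP in the gas phase.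

Grimme's treatment of low modes gives each vibration an entropy between that of a harmonic oscillator and that of a free rotor, closer to the rotor the softer the vibration, and it leaves zero-point energy and enthalpy harmonic. With that treatment the step has a barrier of 13.7 kcal/mol in free energy (low modes after Grimme, 1 atm) above the reactant at its lowest located minimum at ωB97M-V/def2-TZVP//B3LYP-D3(BJ)/def2-SVP in the gas phase.

The standard state is the last switch to note down. The harmonic route gives a barrier of 14.0 kcal/mol in free energy (harmonic, 1 M) above the reactant at its lowest located minimum at ωB97M-V/def2-TZVP//B3LYP-D3(BJ)/def2-SVP in the gas phase. The low-mode route gives a barrier of 13.7 kcal/mol in free energy (low modes after Grimme, 1 M) above the reactant at its lowest located minimum at ωB97M-V/def2-TZVP//B3LYP-D3(BJ)/def2-SVP in the gas phase.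

The shifts between kinds are worth keeping as well. At B3LYP-D3(BJ)/def2-SVP in the gas phase, electronic energy with zero-point energy in place of electronic energy lowers the barrier, counted from the reactant at its lowest located minimum, by 1.1 kcal/mol. At B3LYP-D3(BJ)/def2-SVP in the gas phase, enthalpy in place of electronic energy lowers the barrier, counted from the reactant at its lowest located minimum, by 1.2 kcal/mol. At B3LYP-D3(BJ)/def2-SVP in the gas phase, free energy (harmonic, 1 atm) in place of electronic energy moves the barrier, counted from the reactant at its lowest located minimum, by 0.7 kcal/mol: the two values count as about the same.

Where does the count start? Counted from the path's own end, the climb comes out as a barrier of 14.7 kcal/mol in electronic energy above the minimum at the reactant end of the path at ωB97M-V/def2-TZVP//B3LYP-D3(BJ)/def2-SVP in the gas phase.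

Last, where the step leads. The step has a reaction energy of -22.2 kcal/mol in electronic energy between the reactant and the product, each at its lowest located minimum at ωB97M-V/def2-TZVP//B3LYP-D3(BJ)/def2-SVP in the gas phase. On the overall energy change: the blind forecast of -25.0 kcal/mol for the reaction energy in electronic energy between the reactant and the product, each at its lowest located minimum at ωB97M-V/def2-TZVP//B3LYP-D3(BJ)/def2-SVP in the gas phase proved 2.8 kcal/mol too low. The path ends show a reaction energy of -22.4 kcal/mol in electronic energy between the minima at the two ends of the path at ωB97M-V/def2-TZVP//B3LYP-D3(BJ)/def2-SVP in the gas phase. The same ends show a reaction energy of -26.9 kcal/mol in electronic energy between the minima at the two ends of the path at B3LYP-D3(BJ)/def2-SVP in the gas phase.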